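A: Start with the reactant, `O=C1[CH2:7][O:4][C@H:8]2C[C@@H]12`. It has an oxygen-containing ring fused to a cyclopropane, with a ketone in the ring. O4 is the ring oxygen, and it is bonded to both C7 and C8. C7 is the methylene carbon between O4 and the carbonyl carbon, and it carries H7. C8 is a cyclopropane carbon at the ring fusion, and it carries H8.

B: The two hydrogens sit on the two carbons that flank O4, then. What happens to them?

A: They leave as a pair. C7-H7 breaks, C8-H8 breaks, and H7-H8 forms, giving `[H][H]`.

B: And what remains?

A: `[O-]C1=[CH:7][O+:4]=[C:8]2C[C@@H]12`. As drawn, O4 carries a positive formal charge and is doubly bonded to C8, the former carbonyl oxygen carries a negative formal charge, and C7 is doubly bonded to the former carbonyl carbon. The cyclopropane stays intact.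

B: Which atoms take part at the saddle point?

A: H7, C7, O4, C8 and H8. At the saddle point the reacting atoms form a ring of five atoms.

B: Two carbon-hydrogen bonds are given up and the product is drawn with separated charges. How high is the barrier, and how much does the number move when the functional and basis set are changed?

A: The convention comes ahead of any number: barriers are counted from the minimum at the reactant end of the path; unless something else is named they are given in electronic energy, in the gas phase, at B3LYP-D3(BJ)/def2-SVP.

B: Then all four levels side by side, please.

A: The calculation gives them as follows: with the saddle point and the minima on both sides kept as optimised at B3LYP-D3(BJ)/def2-SVP, the barrier in electronic energy above the minimum at the reactant end of the path in the gas phase comes to 95.8 kcal/mol at B3LYP/def2-SVP, 103.1 kcal/mol at M06-2X/def2-TZVP, 101.8 kcal/mol at ωB97M-V/def2-TZVP and 94.3 kcal/mol at B3LYP-D3(BJ)/def2-SVP.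

B: Take them one functional at a time. What does removing the dispersion term do, with the basis set kept?

A: According to the calculation, going from B3LYP-D3(BJ)/def2-SVP to B3LYP/def2-SVP//B3LYP-D3(BJ)/def2-SVP, in electronic energy in the gas phase, raises the barrier, counted from the minimum at the reactant end of the path, by 1.4 kcal/mol.

B: Now the two levels with the other basis set. What is the shift for the Minnesota functional?

A: There the calculation finds that going from B3LYP-D3(BJ)/def2-SVP to M06-2X/def2-TZVP//B3LYP-D3(BJ)/def2-SVP, in electronic energy in the gas phase, raises the barrier, counted from the minimum at the reactant end of the path, by 8.8 kcal/mol.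

B: And the range-separated one?

A: For that level, going from B3LYP-D3(BJ)/def2-SVP to ωB97M-V/def2-TZVP//B3LYP-D3(BJ)/def2-SVP, in electronic energy in the gas phase, raises the barrier, counted from the minimum at the reactant end of the path, by 7.5 kcal/mol.

B: Where does the product end lie at the level of the geometries?

A: The calculation gives a reaction energy of 83.6 kcal/mol in electronic energy between the minima at the two ends of the path at B3LYP-D3(BJ)/def2-SVP in the gas phase.

B: And at the last of the levels?

A: There it gives a reaction energy of 91.7 kcal/mol in electronic energy between the minima at the two ends of the path at ωB97M-V/def2-TZVP//B3LYP-D3(BJ)/def2-SVP in the gas phase.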